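`C(C[CH2:4][Br:9])C[N:3]1C[C@H](C[C@@H](C)[C@]12C[C@H]1[C@@H](O2)[C@@H]2O[C@@](CC(=O)O)(O1)C[C@@H](C2)C)C`

Two bonds concern us, N3-C4 and C4-Br9, and here is the whole step as we draw it on the board: `C(C[CH2:4][Br:9])C[N:3]1C[C@H](C[C@@H](C)[C@]12C[C@H]1[C@@H](O2)[C@@H]2O[C@@](CC(=O)O)(O1)C[C@@H](C2)C)C>>O=C(C[C@]12C[C@@H](C[C@@H](O1)[C@H]1[C@H](C[C@]3(O1)[N+:3]1(C[C@H](C[C@H]3C)C)[CH2:4]CCC1)O2)C)O.[Br-:9]`. N3-C4 forms and C4-Br9 breaks. In kind, the step is a cyclisation in which an amine expels bromide from its own chain.

Let us look at what surrounds the reacting atoms. N3 is a ring nitrogen with three carbons on it: a ring methylene, the near methylene of the chain, and a ring carbon that has no hydrogen and carries an oxygen. C4 is the terminal methylene of that chain, with Br9 on it, and three methylene groups lie between C4 and N3. The carboxylic acid group sits on the polycyclic frame, bonded to neither reacting atom. On the right of the arrow, the ring nitrogen is shared by a six-membered and a new five-membered ring and carries a formal positive charge, and bromide is the second product.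

So we have some questions to put on the board. How stretched is C4-Br9 at the saddle, and how close do N3 and C4 come there? What does the step cost, and what is its energy balance?

We take the distances now. The reactant has C4-Br9 at 1.96 Å at the path's start. The saddle point shows 2.02 Å for N3-C4 and 2.57 Å for C4-Br9 in the transition structure. In the cation we read an N3-C4 distance of 1.55 Å at the path's end.

Next we want bond orders, and Wiberg bond orders were taken from GFN2-xTB. What do the two bonds look like at the transition state? We find an N3-C4 bond order of 0.35 in the transition state and a C4-Br9 bond order of 0.50.

Now we turn to energies, and barriers start from the starting minimum, as gas-phase electronic energy, except where stated. A neural network potential named OrbMol v2 produced both energies and geometries. How high is the climb? For this ring closure we have a barrier that comes to 22.1 kcal/mol. For the step as a whole, the calculation returns a reaction energy that comes to 9.4 kcal/mol from the first minimum to the last, where the products lie together as an ion pair. The path was traced from a single initial conformer. The potential imitates ωB97M-V in def2-TZVPD. The uphill reaction energy belongs to the gas phase. A polar solvent stabilises the ammonium and bromide ions, and there such a ring closure runs downhill.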